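Student: In `O=[c:3]1[o:1][c:8](-c2ccccc2)[n:2][n:9]1-c1cccnc1>>O=[C:3]=[O:1].c1ccc([C:8]#[N+:2][N-:9]c2cccnc2)cc1`, which bonds have to be broken and which have to be made?

Tutor: Two bonds break, C8-O1 and N9-C3, and no pair of atoms gains a bond that it lacked on the reactant side. As drawn, from left to right, this step is a loss of carbon dioxide from a 1,3,4-oxadiazol-2(3H)-one to a nitrile imine.

Take the left side to begin with. The reactant `O=[c:3]1[o:1][c:8](-c2ccccc2)[n:2][n:9]1-c1cccnc1` is built on a five-membered ring of two nitrogens, two carbons and one oxygen. C3 is bonded to O1 and N9, and it carries an exocyclic carbonyl oxygen. C8 is bonded to O1, has a double bond to N2, and carries a phenyl group. N9 is bonded to N2 and C3, and it carries a pyridine ring, attached through a ring carbon that is one atom removed from the pyridine nitrogen. This molecule has no formal charges.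

Cutting C8-O1 and N9-C3 opens the ring at two places and gives two molecules. The smaller one is carbon dioxide, `O=[C:3]=[O:1]`, with C3 between O1 and the carbonyl oxygen of the reactant. C3-O1 rises to a double bond. The other is the nitrile imine `[C:8](#[N+:2][N-:9]c1cccnc1)c1ccccc1`, an open chain that runs from the phenyl group through C8 and N2 to N9, which bears the pyridine ring. C8-N2 is drawn as a triple bond here. N2 has a formal positive charge, N9 has a formal negative charge, and the molecule is neutral overall.

The two levels differ in how the energy is computed, not in the structures: the geometries are those of B3LYP-D3(BJ)/def2-SVP; by reaction energy is meant the difference between the separate, relaxed molecules of the two sides; the energies are electronic, in the gas phase. For this step the calculation gives a reaction energy of 38.0 kcal/mol at B3LYP/def2-SVP and of 43.2 kcal/mol at B3LYP-D3(BJ)/def2-SVP; the shift is +5.2 kcal/mol. Within the class, over 111 counted steps, the median shift is +4.6 kcal/mol, with eight of ten between +3.9 kcal/mol and +5.1 kcal/mol; this step, one of those counted, lies over that span. Given a further step of the class, add 4.6 kcal/mol to its reaction energy at B3LYP/def2-SVP to estimate the one at B3LYP-D3(BJ)/def2-SVP, usually to within 0.7 kcal/mol, that span's farthest reach from its median; the margin tells how well the one level can stand in for the other in this class, not how accurate either is. Applied to this step, the rule turns 38.0 kcal/mol into 42.6 kcal/mol (plus 4.6 kcal/mol), against 43.2 kcal/mol at B3LYP-D3(BJ)/def2-SVP; the two values lie 0.6 kcal/mol apart, inside the margin; a step beyond the span's end nearer the median can still lie inside the margin, which is the span's longer side.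

How often such an estimate holds was counted on some computed cases of the class; for further cases it may hold less often.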